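What is "the barrier" of this step, when one saddle point can be quoted as several numbers?

Start with the bonds. In `[CH2:9]=[S+:2][O-:6].CO/[CH:3]=[CH:5]/C=O>>CO[C@@H:3]1[CH2:9][S:2][O:6][C@H:5]1C=O`, C9-C3 and O6-C5 are the two new bonds. C3-C5 drops to a single bond, and C9-S2 drops to a single bond. The step drawn here, read from left to right, is a 1,3-dipolar cycloaddition of a sulfine (a thiocarbonyl oxide) to an alkene.

Now read the partners. On the left stands `[CH2:9]=[S+:2][O-:6]`, with a methylene end at C9, then S2 with the positive formal charge, then O6 with the negative one. Its partner `CO/[CH:3]=[CH:5]/C=O` carries a methoxy group on C3 and a formyl group on C5. C9 goes to C3 and O6 goes to C5, so a ring closes through C3, C9, S2, O6 and C5. That ring has five atoms. The saddle point between the two ends is exo, with the formyl group s-cis to the reacting C3-C5 double bond.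

All of that comes from the drawing, and the questions about energy are still open. How high is the saddle point? Which starting point is meant: the two molecules apart, or the two molecules already in contact? How far does the number move when the method changes and the structures stay put? And what happens to it once a solvent model surrounds the molecules?

Every answer rests on one convention: barriers are counted from the separated molecules; unless something else is named they are given in electronic energy, in the gas phase, at ωB97M-V/def2-TZVP//B3LYP-D3(BJ)/def2-SVP. On that convention the step has a barrier of 24.2 kcal/mol in electronic energy above the separated molecules at ωB97M-V/def2-TZVP//B3LYP-D3(BJ)/def2-SVP in the gas phase.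

That number starts from the two molecules apart. They can also sit side by side in a complex, the minimum at the reactant end of the path, and this minimum is a zero of its own. From the complex, the same saddle point has a barrier of 29.3 kcal/mol in electronic energy above the complex of the two partners at ωB97M-V/def2-TZVP//B3LYP-D3(BJ)/def2-SVP in the gas phase.

How far apart do the two zeros lie at the level that built the geometries? Counted from the complex of the two partners the barrier in electronic energy at B3LYP-D3(BJ)/def2-SVP in the gas phase is 9.2 kcal/mol higher than counted from the separated molecules. One caution: in a basis of this size each partner borrows the other's basis functions once the two are close, which lowers the complex and the transition state by a few kcal/mol against the separated molecules (basis-set superposition).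

Now leave every structure as it is and change only the method for the energy. With the saddle point and the minima on both sides kept as optimised at B3LYP-D3(BJ)/def2-SVP, the barrier in electronic energy above the separated molecules in the gas phase comes to 11.4 kcal/mol at B3LYP-D3(BJ)/def2-SVP, 23.2 kcal/mol at M06-2X/def2-TZVP, 10.3 kcal/mol at PBE0-D3(BJ)/def2-SVP, 25.7 kcal/mol at ωB97X-D/def2-TZVP and 24.2 kcal/mol at ωB97M-V/def2-TZVP.

Each of the other levels can be set against the geometry's own level, one at a time. Going from B3LYP-D3(BJ)/def2-SVP to M06-2X/def2-TZVP//B3LYP-D3(BJ)/def2-SVP, in electronic energy in the gas phase, raises the barrier, counted from the separated molecules, by 11.8 kcal/mol. Going from B3LYP-D3(BJ)/def2-SVP to ωB97X-D/def2-TZVP//B3LYP-D3(BJ)/def2-SVP, in electronic energy in the gas phase, raises the barrier, counted from the separated molecules, by 14.4 kcal/mol. Going from B3LYP-D3(BJ)/def2-SVP to PBE0-D3(BJ)/def2-SVP//B3LYP-D3(BJ)/def2-SVP, in electronic energy in the gas phase, lowers the barrier, counted from the separated molecules, by 1.1 kcal/mol.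

Last comes the medium. The structures stay again, and a continuum takes the place of the empty space around them. Two solvents appear, each with two models. For the one solvent, going from the gas phase to a conductor-like polarizable continuum model of acetonitrile at B3LYP-D3(BJ)/def2-SVP, in electronic energy, raises the barrier, counted from the separated molecules, by 3.8 kcal/mol, and going from the gas phase to the SMD (solvation model based on density) continuum model of acetonitrile at B3LYP-D3(BJ)/def2-SVP, in electronic energy, raises the barrier, counted from the separated molecules, by 2.1 kcal/mol. For the other, going from the gas phase to a conductor-like polarizable continuum model of toluene at B3LYP-D3(BJ)/def2-SVP, in electronic energy, raises the barrier, counted from the separated molecules, by 2.0 kcal/mol, and going from the gas phase to the SMD (solvation model based on density) continuum model of toluene at B3LYP-D3(BJ)/def2-SVP, in electronic energy, moves the barrier, counted from the separated molecules, by 0.9 kcal/mol, which counts as about the same.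

Where does the step lead? At the other end of the path stands the ring `CO[C@@H]1CSO[C@H]1C=O`. The step has a reaction energy in electronic energy between the minima at the two ends of the path at B3LYP-D3(BJ)/def2-SVP in the gas phase that comes to -24.3 kcal/mol. It also has a reaction energy in electronic energy between the minima at the two ends of the path at ωB97M-V/def2-TZVP//B3LYP-D3(BJ)/def2-SVP in the gas phase that comes to -20.2 kcal/mol.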